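`F[C:6]1=[CH:7][CH2:1][N:4]=[N:3][C@H:5]1c1ccccc1`

C1-N4 and C5-N3 are the two bonds that have to break in `F[C:6]1=[CH:7][CH2:1][N:4]=[N:3][C@H:5]1c1ccccc1>>F/[C:6]([CH:7]=[CH2:1])=[CH:5]\c1ccccc1.[N:4]#[N:3]`. The step drawn here, read from left to right, is a retro-Diels-Alder loss of dinitrogen from a 3,6-dihydropyridazine to a diene. The reactant `F[C:6]1=[CH:7][CH2:1][N:4]=[N:3][C@H:5]1c1ccccc1` is a six-membered ring of four carbons and two nitrogens. N3 and N4 are joined by a double bond inside the ring, and a second double bond lies between C6 and C7. C1, a methylene carbon, links C7 to N4, and C5 links C6 to N3. C5 is a stereocentre that carries one hydrogen and a phenyl group, C6 carries the fluorine, and C7 carries one hydrogen. Two molecules stand on the product side. One is dinitrogen, `[N:4]#[N:3]`, in which N3-N4 rises to a triple bond. The other is the open-chain diene `[CH2:1]=[CH:7]/[C:6](F)=[CH:5]/c1ccccc1`, in which C1-C7 rises to a double bond, C6-C5 rises to a double bond, and C7-C6 drops to a single bond. C1 is the terminal methylene carbon of this diene, and the phenyl group stands at its other end, on C5. The stereocentre at C5 is gone, and as drawn, the fluorine on C6 and the phenyl group on C5 lie on the same side of the new C6-C5 double bond. Reaction energies are differences between the separate, relaxed molecules of the two sides; only the level of the energy changes: the geometries are those of B3LYP-D3(BJ)/def2-SVP; the energies are electronic, in the gas phase. The reaction energy of this step is -44.0 kcal/mol at M06-2X/def2-TZVP, -42.0 kcal/mol at ωB97M-V/def2-TZVP: the reaction energy shifts by +2.0 kcal/mol. In this class, with 345 steps counted, the median shift is +1.1 kcal/mol and eight of ten fall between +0.6 kcal/mol and +1.8 kcal/mol; among those counted, this step lies over that span. For a further step in this class, its reaction energy at M06-2X/def2-TZVP plus 1.1 kcal/mol stands for the one at ωB97M-V/def2-TZVP, usually to within 0.7 kcal/mol (how far the span above reaches from its median); the margin is on the shift between the two levels alone, not on how accurate either level is. For this step the rule yields -44.0 kcal/mol plus 1.1 kcal/mol, that is -42.9 kcal/mol; the calculation at ωB97M-V/def2-TZVP has -42.0 kcal/mol; the difference, 0.9 kcal/mol, is outside the margin.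

How often such an estimate holds was counted on some computed cases of the class; for further cases it may hold less often.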